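The question: in the step `Cc1c(c(n[nH]1)C)N/N=C(\[C:9]([O-:4])=O)C(=O)C.C(=C)[CH2:8][Br:2]>>C(/C(=O)C)([C:9]([O:4][CH2:8]C=C)=O)=N\Nc1c(C)n[nH]c1C.[Br-:2]`, which bonds change, what does the transition state look like, and how large is the barrier?

On the substrate, O4 is one of the two oxygens of the carboxylate group and carries the formal negative charge; the carboxylate carbon C9 is bonded to a carbon that bears an acetyl group and a double bond to nitrogen. On the allyl bromide, C8 is a methylene carbon bonded to Br2 and to the vinyl group. In the product, O4 and C8 are joined within an ester group, and Br2 is a bromide anion.

The drawing shows a displacement of halide from an alkyl halide by a carboxylate.

As drawn, O4-C8 forms and C8-Br2 breaks. Three questions are open: how long are these two bonds at the transition state, what are their bond orders, and which partner gives up charge?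

The reactant has C8-Br2 measuring 1.98 Å at the path's start. The saddle point shows an O4-C8 separation of 2.05 Å and C8-Br2 at 2.48 Å at the saddle. The product has O4-C8 at 1.45 Å at the product end of the path.

Charges and Wiberg bond orders were taken from GFN2-xTB. The two reacting bonds show O4-C8 with a bond order of 0.30 at the saddle point and C8-Br2 with a bond order of 0.47. What of the bond between C9 and O4 in the carboxylate group? The same structure has C9-O4 with a bond order of 1.34.

And the charge? The substrate has given up charge at the transition state, and the allyl bromide has taken up charge at the saddle point.

Behind both energies and geometries stands OrbMol v2, which is a neural network potential. Gas-phase electronic energy is meant, measured from the complex of the two partners, except where stated. How high, then, is the step? The calculation arrives at a barrier of 15.8 kcal/mol. The path began from one initial conformer. The potential imitates ωB97M-V with def2-TZVPD.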